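How does this ring with three nitrogens take up the alkene, and how high is the barrier on the way?

Good question, and it pays to start with what is drawn: `[cH:2]1[cH:1][n:8][n:9][cH:6][n:4]1.COC[CH:5]=[CH2:10]>>COC[C@H:5]1[C@H:6]2[N:9]=[N:8][C@H:1]([CH:2]=[N:4]2)[CH2:10]1`. Read the ring atom by atom. C6 stands between two nitrogens, N9 and N4. C1 has one nitrogen, N8, on one side and one carbon, C2, on the other, and C2 in turn is bonded to N4. Each of these three ring carbons bears one hydrogen and nothing else. On the alkene, C5 carries the methoxymethyl group, whose oxygen lies one carbon away from C5, and C10 is the bare methylene end.

Now compare the two sides of the arrow. C1-C10 and C6-C5 are the new bonds, so the methylene end lands on C1 and the substituted carbon lands on C6. C10-C5 drops to a single bond. Inside the ring, C1-N8, N9-C6, C2-C1 and C6-N4 each drop to a single bond, while N8-N9 and C2-N4 each rise to a double bond. In the product C1 and C6 are bridgeheads, linked by three bridges of two atoms each: N8 and N9, C2 and N4, C10 and C5.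

The step drawn here, read from left to right, is a Diels-Alder reaction of an azine with an alkene.

Before any numbers, let us hear what a forecaster expected from these structures alone. The forecaster assumed that the ring with its three nitrogens would be the electron-poor partner and that the alkene would be a weak donor. It reasoned that an alkene without a strong donor on its double bond would polarise the transition state only in a limited way. The barrier should then lie above that of a strongly activated alkene and below that of an unactivated hydrocarbon pairing. Because C6 would sit between two nitrogens, the forecaster mistook it for the most electrophilic carbon of the ring, which is in fact C2. It expected C6-C5 to change before C1-C10, with C1-C10 coming along in the same passage over the saddle. The transition state should lie at roughly the midpoint, neither like the reactants nor like the product. The path should show a single stage, with no hidden intermediate.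

Two conventions come next, and then we walk the path. What follows is electronic energy at B3LYP-D3(BJ)/def2-SVP in the gas phase wherever nothing else is named, with each barrier counted from the complex of the two partners. Bond orders are Wiberg bond orders in the IAO basis.

Walk from the reactant end and keep your eye on the two carbon-carbon contacts that have to close. At 3% of the stretch of the path in which the bonds change the electronic energy at B3LYP-D3(BJ)/def2-SVP in the gas phase is 8.1 kcal/mol above the complex of the two partners, with C1-C10 at 2.64 Å (bond order 0.06), C6-C5 at 2.64 Å (0.05).

Where does the transition state lie? The transition state comes at 54% of the stretch of the path in which the bonds change. Look again at the same two contacts there. At 54% of the stretch of the path in which the bonds change the electronic energy at B3LYP-D3(BJ)/def2-SVP in the gas phase is 20.9 kcal/mol above the complex of the two partners, with C1-C10 at 2.11 Å (bond order 0.42), C6-C5 at 2.15 Å (0.37). The point at 54% of that stretch is not the path's end: its energy stands 31.8 kcal/mol above the minimum at the product end of the path. The step has a reaction energy of -10.9 kcal/mol in electronic energy between the minima at the two ends of the path at B3LYP-D3(BJ)/def2-SVP in the gas phase.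

And how far have the bond changes come at the saddle? The blind forecast that the transition state would be central holds: judged by how far the bond changes have come, the transition state is central.

Do the two new bonds change one after the other? The forecast that C6-C5 would change before C1-C10 along the path does not hold: along the path C1-C10 and C6-C5 change together. At the transition state, C1-C10 and C6-C5 are about equally far along. C1-C10 is half changed at 58% of the stretch of the path in which the bonds change, and C6-C5 is half changed at 61% of that stretch.

Now to the height of that saddle: the calculation arrives at a 20.9 kcal/mol barrier in electronic energy above the complex of the two partners at B3LYP-D3(BJ)/def2-SVP in the gas phase. Beside it stands a 22.8 kcal/mol barrier in electronic energy above the complex of the two partners at ωB97M-V/def2-TZVP//B3LYP-D3(BJ)/def2-SVP in the gas phase. The blind forecast of 27.0 kcal/mol for the barrier in electronic energy above the complex of the two partners at B3LYP-D3(BJ)/def2-SVP in the gas phase was 6.1 kcal/mol too high. The blind forecast that the path would run in one stage holds: the path has a single stage. For steps of this kind the more reliable ωB97M-V/def2-TZVP puts the reaction energy about 6 kcal/mol lower than B3LYP-D3(BJ)/def2-SVP does, which would make it about -17 kcal/mol for this step.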